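`COC(=O)[C:3]1=[CH:4][C@H:6]2C[C@@H](C(F)(F)C(F)(F)F)[C@@H:2]1[O:8][C:5]2=O`

C6-C5 and C2-O8 are the two bonds that have to break in `COC(=O)[C:3]1=[CH:4][C@H:6]2C[C@@H](C(F)(F)C(F)(F)F)[C@@H:2]1[O:8][C:5]2=O>>COC(=O)[C:3]1=[CH:2][C@H](C(F)(F)C(F)(F)F)C[CH:6]=[CH:4]1.O=[C:5]=[O:8]`. As drawn, from left to right, this step is a retro-Diels-Alder loss of carbon dioxide from the bicyclic adduct of a 2-pyrone and an alkene. The reactant `COC(=O)[C:3]1=[CH:4][C@H:6]2C[C@@H](C(F)(F)C(F)(F)F)[C@@H:2]1[O:8][C:5]2=O` is a six-membered carbocycle spanned by a lactone bridge. C2 and C6 are its bridgehead carbons, each bearing one hydrogen, and three two-atom links run between them. One link is the double bond between C3 and C4: C3, bonded to C2, bears the methyl ester group, and C4, bonded to C6, bears one hydrogen. The second link is the lactone, with O8 on C2 and the carbonyl carbon C5 on C6, so that C2 is an oxygen-bearing carbon and C6 stands next to a carbonyl group. The third link joins a methylene group on C6 to a carbon on C2 that bears one hydrogen and the pentafluoroethyl group. Within the carbocycle, C6-C4 rises to a double bond, C3-C2 rises to a double bond, and C4-C3 drops to a single bond. In the lactone link, O8-C5 rises to a double bond, and C5 departs with its two oxygens as carbon dioxide, `O=C=O`. The new ring compound `COC(=O)[C:3]1=[CH:2][C@H](C(F)(F)C(F)(F)F)C[CH:6]=[CH:4]1` is a cyclohexadiene in which C2 and C6 are alkene carbons, each with one hydrogen. Counted from the reactant at its lowest located minimum: electronic energies, gas phase, geometries from B3LYP-D3(BJ)/def2-SVP throughout. This step's barrier reads 39.7 kcal/mol at M06-2X/def2-TZVP and 39.3 kcal/mol at ωB97M-V/def2-TZVP, a move by -0.4 kcal/mol. Eight of ten of the 244 steps of its class computed alike show a move between -0.7 kcal/mol and -0.2 kcal/mol, with a median of -0.5 kcal/mol: this step lies inside that span. The barrier at ωB97M-V/def2-TZVP of a next step computed alike is estimated by its barrier at M06-2X/def2-TZVP with the class's median added, give or take 0.3 kcal/mol: in the class itself that held for eight of ten or more of the steps. This step's own barriers, 39.7 kcal/mol at M06-2X/def2-TZVP and 39.3 kcal/mol at ωB97M-V/def2-TZVP, differ by 0.4 kcal/mol; the sum with the median, 39.2 kcal/mol, is 0.1 kcal/mol off, within the allowance. This step is itself among the 244 steps counted.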